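Which bonds change when the nitrile sulfide meets the cyano compound in the step below, and what does the step come to in energy? In `O=C(C(F)(F)F)[C:5]#[N+:1][S-:6].CN(C)C(=O)[C:9]#[N:4]>>CN(C)C(=O)[c:9]1[s:6][n:1][c:5](C(=O)C(F)(F)F)[n:4]1`, a trifluoroacetyl group sits on the reacting carbon C5 and a dimethylamide group on the reacting carbon C9. As drawn, from left to right, this step is a 1,3-dipolar cycloaddition of a nitrile sulfide to a cyano group. Two open-chain molecules stand on the left. The nitrile sulfide `O=C([C:5]#[N+:1][S-:6])C(F)(F)F` is built on a chain of C5, N1 and S6: C5-N1 is drawn as a triple bond, N1 carries a formal positive charge, and S6, at the end of the chain, carries a formal negative charge. The partner `CN(C)C(=O)[C:9]#[N:4]` holds the triple bond N4-C9, with N4 as a terminal atom. One molecule stands on the right: `CN(C)C(=O)[c:9]1[n:4][c:5](C(=O)C(F)(F)F)[n:1][s:6]1`, with a five-membered ring of one sulfur, two nitrogen and two carbon atoms. Two bonds are new on the product side. C5-N4 forms, joining the carbon end of the nitrile sulfide to the cyano nitrogen, and S6-C9 forms, joining its sulfur end to the cyano carbon. No bond is lost outright. C5-N1 and N4-C9 are triple bonds on the left, and on the right each is a ring bond, written as a double bond when the ring is drawn with alternating bonds. The formal charges on N1 and S6 are gone from the product. The new ring places N4 between C5 and C9, the two ring carbons with carbonyl substituents. Each reaction energy is the difference between the separate, relaxed molecules of the two sides: what the product side has, less what the reactant side has; in this class two molecules become one; energies, geometries and harmonic frequencies alike come from B3LYP-D3(BJ)/def2-SVP, gas phase; free energies are for ideal gases at 298.15 K, each species at 1 atm. This step has an electronic reaction energy of -57.3 kcal/mol; in free energy it stands at -39.0 kcal/mol: a correction of +18.3 kcal/mol. +15.8 kcal/mol is the entropy term by itself: two freely moving molecules have become one, which trades translation and rotation for vibration; the rest of the correction, +2.5 kcal/mol, is zero-point energy and thermal enthalpy. Over all 22,021 computed steps in which two molecules become one, whatever their class, none larger than 28 non-hydrogen atoms, the middle one of the corrections is +18.1 kcal/mol; four in five stay between +16.1 kcal/mol and +19.7 kcal/mol; for a similar step of a class not counted here: add 18.1 kcal/mol to its electronic reaction energy; margin 2.0 kcal/mol. The margin is too narrow for some kinds of joining, though, whose correction is only about 15 kcal/mol. For the 61 steps counted in this class alone the correction has a median of +17.4 kcal/mol and spans +16.4 kcal/mol to +18.3 kcal/mol in four cases of five; this step's own correction lies at the upper end of that range. The class's rule gives a further step's reaction energy in free energy as its electronic reaction energy plus 17.4 kcal/mol, give or take 1.0 kcal/mol, as far as that range reaches from the median; the margins told here describe the correction's spread, not the reaction energy's accuracy. On this step the coarser rule gives -39.2 kcal/mol against -39.0 kcal/mol computed: 0.2 kcal/mol apart, inside the coarser rule's margin of 2.0 kcal/mol. The class's rule on this step: -57.3 kcal/mol plus 17.4 kcal/mol gives -39.9 kcal/mol, 0.9 kcal/mol from the computed -39.0 kcal/mol, inside the class's margin of 1.0 kcal/mol; of the two the rule by the count of molecules lands nearer.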